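We begin at the reactant end of the path, before any bond has started to change, with the reaction as drawn: `COC[C@@H:4]1[C:1](=O)[C:9](OC)=[C:5]1OC>>COC/[CH:4]=[C:5](\OC)[C:9](OC)=[C:1]=O`.

As drawn, from left to right, this step is an electrocyclic ring opening of a cyclobutenone to a vinylketene.

The reactant is `COC[C@@H:4]1[C:1](=O)[C:9](OC)=[C:5]1OC`. Its ring has four atoms, all of them carbon: C1, C9, C5 and C4, joined in that order, with C4 bonded back to C1. C1 is the carbonyl carbon, and its oxygen lies outside the ring. C9 and C5 are the two carbons of the ring double bond, and each bears a methoxy group, so an oxygen sits directly on both. C4 is the one saturated carbon of the ring. It bears a hydrogen and a methoxymethyl group, and it is drawn as a stereocentre. The ether oxygen of that group is separated from C4 by a methylene carbon. The two ring neighbours of C4 are therefore the carbonyl carbon C1 and the methoxy-bearing C5.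

The product is `COC/[CH:4]=[C:5](\OC)[C:9](OC)=[C:1]=O`, an open chain. Its four labelled carbons run C1, C9, C5, C4. C1 is now the central carbon of the ketene unit, doubly bonded to its oxygen and to C9. C9 still bears its methoxy group, and so does C5. C4 still bears its hydrogen and its methoxymethyl group, and it is no longer a stereocentre. No hydrogen and no methoxy group moves to another atom, and no link arises between atoms that were unconnected in the reactant.

Four bonds change between the two structures, all of them among the ring atoms. C1-C4 breaks, and this is what opens the ring. C1-C9 rises to a double bond. C5-C4 rises to a double bond. C9-C5 drops to a single bond. The carbon-oxygen bond at C1 is drawn double on both sides.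

What remains to be located is the place of the saddle point between these two structures, judged by the progress of the bond that breaks.

A bond's progress is the share made of its change in Wiberg bond order from end to end of the path; the energies, electronic, in the gas phase, at B3LYP-D3(BJ)/def2-SVP, count from the minimum at the reactant end of the path.

The barrier comes to 27.1 kcal/mol, the reaction energy to +18.4 kcal/mol.

The saddle point has C1-C4 at 2.24 Å (bond order 0.35).

The 632 steps of its class, computed alike, have a median of 59% for how far the breaking bond has come at the saddle point, and eight of ten lie between 56% and 63%; here it is 65%: this step lies over the upper end of that span.

These steps split at their median reaction energy, -1.5 kcal/mol: the half with the lower reaction energies has its saddle points at a median of 58%, the other half at 60%: in this class the bonds have come less far at the saddle points of the steps with the lower reaction energies; this step is of the half with the higher reaction energies.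

Its class beside two others computed alike, in the order of their median reaction energies; each gives that median and the median of how far the bonds have come at the saddle points: a 1,3-dipolar cycloaddition of a nitrile sulfide to an alkene, 410 steps: -33.6 kcal/mol, 27%; a [3,3]-sigmatropic rearrangement of an allylic cyanate or thiocyanate to an isocyanate or isothiocyanate, 162 steps: -29.8 kcal/mol, 38%; this step's class, 632 steps: -1.5 kcal/mol, 59%.

On a next step of this step's class allow for 4 points to either side of the class's median: eight of ten or more of its steps lie within that; less far the lower that next step's reaction energy. At the more reliable ωB97M-V/def2-TZVP the median reaction energy for the 1,3-dipolar cycloaddition of a nitrile sulfide to an alkene would be about -44 kcal/mol in place of -33.6 kcal/mol.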